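In `CC(=O)[C:2]#[N+:6][O-:4].NC(=O)[CH:7]=[CH2:1]>>CC(=O)[C:2]1=[N:6][O:4][C@@H:7](C(N)=O)[CH2:1]1`, an acetyl group stands on C2 of the nitrile oxide and a primary amide group stands on C7 of the alkene. The step drawn here, read from left to right, is a 1,3-dipolar cycloaddition of a nitrile oxide to an alkene. One reactant, `CC(=O)[C:2]#[N+:6][O-:4]`, has a triple bond C2-N6, with a formal positive charge on N6 and a formal negative charge on O4. The other reactant, `[CH2:1]=[CH:7]C(N)=O`, has a double bond C1-C7, which joins the methylene end C1 to C7, a carbon that also bears one hydrogen. The product side holds one molecule, `CC(=O)[C:2]1=[N:6][O:4][C@@H:7](C(N)=O)[CH2:1]1`, whose ring has five atoms: C2, N6, O4, C7 and C1. Two bonds are new on that side. C2-C1 forms between the nitrile oxide carbon and the methylene end of the alkene, and O4-C7 forms between the nitrile oxide oxygen and the amide-bearing carbon. The drawing shows no connection between atoms of a reactant as lost. C2-N6 is drawn as a double bond in the product, and C1-C7 drops to a single bond. The product is drawn with no formal charge on N6 or O4. C7 is a stereocentre in the product, drawn with one defined configuration.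

Energies, geometries and harmonic frequencies alike come from B3LYP-D3(BJ)/def2-SVP, gas phase; the class is one in which two molecules become one; a reaction energy here is the product side's energy less the reactant side's, taken between the separate, relaxed molecules of the two sides. This step has an electronic reaction energy of -49.5 kcal/mol; with zero-point energy it stands at -45.2 kcal/mol: a correction of +4.3 kcal/mol. The correction is a change in zero-point energy, the energy that every vibration keeps even at absolute zero: two molecules end as one, so free motion has turned into further vibrations, and the product side holds more zero-point energy. Taking every class together, over 22,029 computed steps in which two molecules become one, none larger than 28 non-hydrogen atoms, around a median of +4.5 kcal/mol, four in five of the corrections lie from +3.4 kcal/mol to +5.6 kcal/mol; a step of an unknown class can go by this: add 4.5 kcal/mol to its electronic reaction energy, give or take 1.1 kcal/mol. That count is mostly of cycloadditions, though, and a whole class of any kind can lie outside its margin. Among 1,539 counted steps of this class the median correction is +3.8 kcal/mol; +3.0 kcal/mol to +4.6 kcal/mol holds four in five; the step told here stands inside that range. For a further step of the class: add 3.8 kcal/mol to its electronic reaction energy to obtain the one with zero-point energy; margin 0.8 kcal/mol (how far that range reaches from its median); it is the correction's spread that the margin measures: how accurate the reaction energy is at this level is another matter. For this step the count of molecules alone leads to -45.0 kcal/mol, the calculation to -45.2 kcal/mol: a gap of 0.2 kcal/mol, inside the count's margin of 1.1 kcal/mol. The class's rule on this step: -49.5 kcal/mol plus 3.8 kcal/mol gives -45.7 kcal/mol, 0.5 kcal/mol from the computed -45.2 kcal/mol, inside the class's margin of 0.8 kcal/mol; here the coarser rule comes nearer.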